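The question is how high the barrier of the step `C1CC1/[CH:4]=[CH:6]/[CH:1]=[CH2:7].NC(=O)[CH:3]=[CH2:8]>>NC(=O)[C@@H:3]1[C@H:4](C2CC2)[CH:6]=[CH:1][CH2:7][CH2:8]1` is, and which numbers can stand for it.

C4 carries a cyclopropyl ring and C3 carries the carbamoyl group, while C7 and C8 are unsubstituted methylene ends. The step drawn here, read from left to right, is a Diels-Alder reaction. The two new bonds are C7-C8 and C4-C3. C1-C6 rises to a double bond, while C7-C1, C6-C4 and C8-C3 each drop to a single bond. The transition state in question is endo, with the amide carbonyl group s-cis to the reacting double bond beside it, and its reacting atoms form a ring of six atoms.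

The forecaster reasoned that the cyclopropyl group on C4 would release electrons mildly. It reasoned that the amide would be a weak activator of the double bond, since its nitrogen lone pair would soften the pull of the carbonyl. The forecaster judged the electronic pairing to be real but limited. The barrier should reflect that limited pairing on a monosubstituted diene. The forecaster reasoned that trading three pi bonds for two sigma bonds plus one pi bond would make the reaction strongly exothermic in electronic energy.

Unless the sentence names something else, read every energy as electronic energy at ωB97M-V/def2-TZVP on geometries from B3LYP-D3(BJ)/def2-SVP in the gas phase and every barrier as measured from the separated molecules. The calculation assigns the endo saddle point a 16.3 kcal/mol barrier in electronic energy above the separated molecules at ωB97M-V/def2-TZVP//B3LYP-D3(BJ)/def2-SVP in the gas phase. Concerning the height of this step, the blind forecast of 20.0 kcal/mol for the barrier in electronic energy above the separated molecules at ωB97M-V/def2-TZVP//B3LYP-D3(BJ)/def2-SVP in the gas phase was 3.7 kcal/mol too high.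

That figure is bare electronic energy, and each further kind of energy describes the same saddle point. Next comes an 18.5 kcal/mol barrier in electronic energy with zero-point energy above the separated molecules at ωB97M-V/def2-TZVP//B3LYP-D3(BJ)/def2-SVP in the gas phase. After that stands a 17.4 kcal/mol barrier in enthalpy above the separated molecules at ωB97M-V/def2-TZVP//B3LYP-D3(BJ)/def2-SVP in the gas phase. Free energy enters with a 32.4 kcal/mol barrier in free energy (harmonic, 1 atm) above the separated molecules at ωB97M-V/def2-TZVP//B3LYP-D3(BJ)/def2-SVP in the gas phase, and the other standard state brings a 30.5 kcal/mol barrier in free energy (harmonic, 1 M) above the separated molecules at ωB97M-V/def2-TZVP//B3LYP-D3(BJ)/def2-SVP in the gas phase. The treatment of low modes after Grimme gives each vibration an entropy between that of a harmonic oscillator and that of a free rotor, the softer the vibration the closer to the rotor, while zero-point energy and enthalpy stay harmonic. That treatment yields a 32.7 kcal/mol barrier in free energy (low modes after Grimme, 1 atm) above the separated molecules at ωB97M-V/def2-TZVP//B3LYP-D3(BJ)/def2-SVP in the gas phase, and the other standard state has a 30.8 kcal/mol barrier in free energy (low modes after Grimme, 1 M) above the separated molecules at ωB97M-V/def2-TZVP//B3LYP-D3(BJ)/def2-SVP in the gas phase.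

The level of theory is the next thing to vary. With the saddle point and the minima on both sides kept as optimised at B3LYP-D3(BJ)/def2-SVP, the barrier in electronic energy above the separated molecules in the gas phase comes to 9.3 kcal/mol at B3LYP-D3(BJ)/def2-SVP, 7.6 kcal/mol at PBE0-D3(BJ)/def2-SVP, 10.9 kcal/mol at PBE0-D3(BJ)/def2-TZVP, 13.0 kcal/mol at ωB97X-D/def2-SVP and 16.3 kcal/mol at ωB97M-V/def2-TZVP. Each of these can also be read as a shift. First, set against B3LYP-D3(BJ)/def2-SVP, PBE0-D3(BJ)/def2-SVP//B3LYP-D3(BJ)/def2-SVP lowers the barrier, counted from the separated molecules, by 1.7 kcal/mol; both barriers are in electronic energy in the gas phase. Then, set against B3LYP-D3(BJ)/def2-SVP, PBE0-D3(BJ)/def2-TZVP//B3LYP-D3(BJ)/def2-SVP raises the barrier, counted from the separated molecules, by 1.6 kcal/mol; both barriers are in electronic energy in the gas phase. Finally, set against B3LYP-D3(BJ)/def2-SVP, ωB97X-D/def2-SVP//B3LYP-D3(BJ)/def2-SVP raises the barrier, counted from the separated molecules, by 3.7 kcal/mol; both barriers are in electronic energy in the gas phase.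

Solvent comes last, with two continuum models for each of two solvents. In the first solvent, going from the gas phase to a conductor-like polarizable continuum model of toluene at B3LYP-D3(BJ)/def2-SVP, in electronic energy, moves the barrier, counted from the separated molecules, by 0.7 kcal/mol: the two values count as about the same. With its second model, going from the gas phase to the SMD (solvation model based on density) continuum model of toluene at B3LYP-D3(BJ)/def2-SVP, in electronic energy, raises the barrier, counted from the separated molecules, by 1.2 kcal/mol. In the other solvent, going from the gas phase to a conductor-like polarizable continuum model of acetonitrile at B3LYP-D3(BJ)/def2-SVP, in electronic energy, raises the barrier, counted from the separated molecules, by 1.1 kcal/mol. Its second model closes the series: going from the gas phase to the SMD (solvation model based on density) continuum model of acetonitrile at B3LYP-D3(BJ)/def2-SVP, in electronic energy, raises the barrier, counted from the separated molecules, by 1.2 kcal/mol.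

The step leads on to the cyclohexene product. The path has a reaction energy of -33.5 kcal/mol in electronic energy between the minima at the two ends of the path at B3LYP-D3(BJ)/def2-SVP in the gas phase. It also has a reaction energy of -36.8 kcal/mol in electronic energy between the minima at the two ends of the path at ωB97M-V/def2-TZVP//B3LYP-D3(BJ)/def2-SVP in the gas phase. The step shows a reaction energy of -44.0 kcal/mol in electronic energy between the separate, relaxed molecules of the two sides at ωB97M-V/def2-TZVP//B3LYP-D3(BJ)/def2-SVP in the gas phase. The blind forecast of -36.0 kcal/mol for the reaction energy in electronic energy between the separate, relaxed molecules of the two sides at ωB97M-V/def2-TZVP//B3LYP-D3(BJ)/def2-SVP in the gas phase was 8.0 kcal/mol too high.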